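Look at `CC(C)/[CH:8]=[S+:9]/[O-:7].C1CC([CH:2]=[CH2:5])C1>>CC(C)[C@@H:8]1[S:9][O:7][C@@H:2](C2CCC2)[CH2:5]1` and start with the bonds. Two bonds have to be made, C8-C5 and O7-C2, and each of them joins the two molecules. C8-S9 drops to a single bond, C5-C2 drops to a single bond, and none of the drawn bonds has to break. What sits where? The isopropyl group stands on C8, the cyclobutyl group stands on C2, and C5 is the methylene end of the alkene. The step drawn here, read from left to right, is a 1,3-dipolar cycloaddition of a sulfine (a thiocarbonyl oxide) to an alkene.

Now, what do you look for between the two sides? You look for the saddle point. There the reacting atoms form a ring of five atoms, and its shape is exo. The saddle point and the minima on both sides were optimised at B3LYP-D3(BJ)/def2-SVP, and every other level you meet today is a single point on those same geometries. Two questions stand open. What does each level give for the barrier and the reaction energy? And how far does each barrier lie from the one at the level of the geometries?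

Before any energy, the convention: the level is B3LYP-D3(BJ)/def2-SVP in the gas phase and the energies are given in electronic energy, unless something else is named; a barrier is counted from the separated molecules. The calculation gives this step a 7.3 kcal/mol barrier in electronic energy above the separated molecules at B3LYP-D3(BJ)/def2-SVP in the gas phase. For the two sides as a whole, you have a reaction energy of -46.8 kcal/mol in electronic energy between the separate, relaxed molecules of the two sides at B3LYP-D3(BJ)/def2-SVP in the gas phase.

What happens if you change the basis set alone? The step then has a 7.8 kcal/mol barrier in electronic energy above the separated molecules at B3LYP-D3(BJ)/6-31G(d)//B3LYP-D3(BJ)/def2-SVP in the gas phase. Its two sides are separated by a reaction energy of -45.2 kcal/mol in electronic energy between the separate, relaxed molecules of the two sides at B3LYP-D3(BJ)/6-31G(d)//B3LYP-D3(BJ)/def2-SVP in the gas phase. As for the shift, in electronic energy in the gas phase, the change from B3LYP-D3(BJ)/def2-SVP to B3LYP-D3(BJ)/6-31G(d)//B3LYP-D3(BJ)/def2-SVP moves the barrier, counted from the separated molecules, by 0.5 kcal/mol, which counts as about the same.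

Which level comes next on that basis set? Stay with it and you find a 16.8 kcal/mol barrier in electronic energy above the separated molecules at B3LYP/6-31G(d)//B3LYP-D3(BJ)/def2-SVP in the gas phase. Across the step you have a reaction energy of -35.9 kcal/mol in electronic energy between the separate, relaxed molecules of the two sides at B3LYP/6-31G(d)//B3LYP-D3(BJ)/def2-SVP in the gas phase. And the shift? Here, in electronic energy in the gas phase, the change from B3LYP-D3(BJ)/def2-SVP to B3LYP/6-31G(d)//B3LYP-D3(BJ)/def2-SVP raises the barrier, counted from the separated molecules, by 9.5 kcal/mol.

Two levels remain, one functional on two basis sets. Take them in turn. On the first of them, the step has a 14.7 kcal/mol barrier in electronic energy above the separated molecules at ωB97X-D/6-311+G(d,p)//B3LYP-D3(BJ)/def2-SVP in the gas phase. Across the step, you get a reaction energy of -44.5 kcal/mol in electronic energy between the separate, relaxed molecules of the two sides at ωB97X-D/6-311+G(d,p)//B3LYP-D3(BJ)/def2-SVP in the gas phase. For the shift, in electronic energy in the gas phase, the change from B3LYP-D3(BJ)/def2-SVP to ωB97X-D/6-311+G(d,p)//B3LYP-D3(BJ)/def2-SVP raises the barrier, counted from the separated molecules, by 7.4 kcal/mol.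

And the last level? There the step has a 20.3 kcal/mol barrier in electronic energy above the separated molecules at ωB97X-D/def2-TZVP//B3LYP-D3(BJ)/def2-SVP in the gas phase. Across the step stands a reaction energy of -34.2 kcal/mol in electronic energy between the separate, relaxed molecules of the two sides at ωB97X-D/def2-TZVP//B3LYP-D3(BJ)/def2-SVP in the gas phase. Finally, in electronic energy in the gas phase, the change from B3LYP-D3(BJ)/def2-SVP to ωB97X-D/def2-TZVP//B3LYP-D3(BJ)/def2-SVP raises the barrier, counted from the separated molecules, by 13.0 kcal/mol.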